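`C[C:8]1=[CH:4][CH:5]=[CH:9]C1.O=C[C:6](Br)=[CH2:1]>>C[C@:8]12C[C@H:9]([CH:5]=[CH:4]1)[C@@:6](Br)(C=O)[CH2:1]2`

`Cl[C:8]1=[CH:4][CH:5]=[CH:9]C1.O=C[C:6](Br)=[CH2:1]>>O=C[C@@:6]1(Br)[C@H:9]2C[C@:8](Cl)([CH:4]=[CH:5]2)[CH2:1]1`

Each of the two reactions drawn here, read from left to right, is a Diels-Alder reaction.

The dienophile is the same in both reactions: a three-carbon aldehyde whose alkene carbon C6 carries a bromine atom and the formyl group, with C1 as its methylene end. The diene in both is a five-membered carbon ring with the double bonds C8-C4 and C5-C9 and one saturated ring methylene between C8 and C9. The same two bonds form in both reactions: C8-C1 and C9-C6. No bond breaks. C8-C4, C5-C9 and C1-C6 each drop to a single bond, and C4-C5 rises to a double bond. The one group that differs stands on C8: a methyl group in the methyl member, a chlorine atom in the chloro member. C8 is a terminus of the diene and an atom of the new bond C8-C1, and the varied group sits directly on this reacting atom. Each product is a bicyclic alkene. A new six-membered ring runs through C8, C4, C5, C9, C6 and C1, and the old ring methylene bridges C8 and C9. C8 and C9 are the two bridgeheads, with C8 still carrying the methyl group or the chlorine atom, and C6 keeps the bromine atom and the formyl group.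

Either member's barrier starts from the separated molecules; every barrier below is an electronic energy at B3LYP-D3(BJ)/def2-SVP; at 1.0 kcal/mol or less a gap counts as too close to call; no structure is optimised anew in the solvent model: the geometries are the gas-phase ones. The barriers in the gas phase are 3.9 kcal/mol for the methyl member and 4.8 kcal/mol for the chloro member: the two lie 0.9 kcal/mol apart, too close to call. In a conductor-like polarizable continuum model of acetonitrile the calculation gives 5.1 kcal/mol for the methyl member and 6.5 kcal/mol for the chloro member: the methyl member has the lower one, by 1.4 kcal/mol. The change from the gas phase to the conductor-like model of acetonitrile moves the methyl member's barrier by +1.2 kcal/mol and the chloro member's by +1.7 kcal/mol; the chloro member's barrier less the methyl member's makes a gap of +0.9 kcal/mol before the change and of +1.4 kcal/mol after, a move of 0.5 kcal/mol. With 3,459 pairs of 3,704 reactions of this class counted, a barrier's move has a median size of 0.8 kcal/mol, a gap's move one of 0.4 kcal/mol, and eight of ten gaps move by no more than 1.0 kcal/mol; among the 2,014 pairs with a called gap in the gas phase the order is the same in the conductor-like model of acetonitrile for 1,714, the other way round for 3 and too close to call for 297; the count holds this pair too. Should a further pair of this class come up, the gap in the conductor-like model of acetonitrile is usually found within 1.0 kcal/mol of the gap in the gas phase; the barriers themselves move at least twice as far: 0.8 kcal/mol in the median against 0.4 kcal/mol; the 1.0 kcal/mol comes from the spread of the gaps' moves and holds nothing of the error of the continuum model. For this pair the gap's move is 0.5 kcal/mol: within the 1.0 kcal/mol of eight in ten; in the gas phase the two are too close to call; in the conductor-like model of acetonitrile the methyl member has the lower barrier.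

How often such an estimate holds was counted on some computed cases of the class; for further cases it may hold less often.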